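Start at the reactant end and take nothing on trust, the drawing included. The reaction as drawn is `Clc1ccc([C:4]#[N+:9][S-:2])cc1.Cl[C:7]#[CH:8]>>Clc1ccc(-[c:4]2[n:9][s:2][cH:8][c:7]2Cl)cc1`. The step drawn here, read from left to right, is a 1,3-dipolar cycloaddition of a nitrile sulfide to an alkyne. Check the atoms one by one. In the left-hand molecule a chlorinated benzene ring is bonded to C4, C4 is triply bonded to N9, and N9 is bonded to S2. N9 carries a formal positive charge and S2 a formal negative charge. In the second molecule C7 and C8 are triply bonded; C7 bears the chlorine and C8 the hydrogen. The drawing on the right has a five-membered ring holding one nitrogen and one sulfur. Go round it by label: C4, N9, S2, C8, C7. Two bonds form, C4-C7 and S2-C8. Each new bond links one molecule to the other. C4 and S2 are the ends of the chain through N9, and C7 and C8 are the ends of the triple bond, so a ring closes. Nothing is drawn as breaking. C4-N9 and C7-C8 are triple on the left and stand as ring bonds on the right. C7 keeps its chlorine, C8 its hydrogen, and the benzene ring stays on C4.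

Distances and energies come from the calculation. What follows is electronic energy at B3LYP-D3(BJ)/def2-SVP in the gas phase wherever nothing else is named, with each barrier counted from the complex of the two partners. Bond orders are Wiberg bond orders in the IAO basis. What separates C4 from C7, and S2 from C8? In the calculation, at 1% of the stretch of the path in which the bonds change the electronic energy at B3LYP-D3(BJ)/def2-SVP in the gas phase is 10.7 kcal/mol above the complex of the two partners, with C4-C7 at 2.72 Å (bond order 0.05), S2-C8 at 2.85 Å (0.08).

Keep C4 and C7 in view, and S2 and C8. Where does the transition state lie? In the calculation, the transition state comes at 23% of the stretch of the path in which the bonds change. How high does it stand? The climb comes out as a 15.5 kcal/mol barrier in electronic energy above the complex of the two partners at B3LYP-D3(BJ)/def2-SVP in the gas phase. Beside it the calculation places a 17.8 kcal/mol barrier in electronic energy above the complex of the two partners at ωB97M-V/def2-TZVP//B3LYP-D3(BJ)/def2-SVP in the gas phase. How far have the bond changes come there? Judged by how far the bond changes have come at the transition state, 19% on average (under 40% early, over 60% late), the transition state is early; the per cent of the stretch says where it lies on the way, which is another measure. Along the path the bonds change in one stage.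

The atoms to watch remain C4, C7, S2 and C8, with N9 between C4 and S2. And what of C4-C7 and S2-C8 further along the stretch? In the computed path, at 98% of the stretch of the path in which the bonds change the electronic energy at B3LYP-D3(BJ)/def2-SVP in the gas phase is 64.4 kcal/mol below the complex of the two partners, with C4-C7 at 1.48 Å (bond order 1.15), S2-C8 at 1.89 Å (1.11). At 98% of that stretch the path is not yet at its end: the energy there lies 12.7 kcal/mol above the minimum at the product end of the path. For the step as drawn, the calculation gives a -77.1 kcal/mol reaction energy in electronic energy between the minima at the two ends of the path at B3LYP-D3(BJ)/def2-SVP in the gas phase. This step's reaction energy is better taken from ωB97M-V/def2-TZVP, which on the same geometries gives -85.5 kcal/mol.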